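`CC[N-:2]/[N+:3](C)=[N:7]/C.C[C:8]#[C:4]Br`

Start with the ring of five atoms in which the bonds change, N2, N3, N7, C8 and C4, and keep your eye on it as you read the reaction as drawn: `CC[N-:2]/[N+:3](C)=[N:7]/C.C[C:8]#[C:4]Br>>CC[N:2]1[N:3](C)[N:7](C)[C:8](C)=[C:4]1Br`. As drawn, from left to right, this step is a 1,3-dipolar cycloaddition of an azimine to an alkyne. What can you see from the drawing alone? On the left, N2 carries an ethyl group and a formal negative charge, N3 carries a methyl group and a formal positive charge, and N7 carries a methyl group. The other molecule has a methyl group on C8 and a bromine atom on C4. Which bonds change? Two new bonds form, N7-C8 and N2-C4. N7-N3 drops to a single bond, and C8-C4 is drawn triple on the left and double on the right. Now the open questions. How high is the saddle point on the way to that ring? And is the barrier one number, or several, depending on what you count and how you compute it?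

Before any number, settle the convention: barriers are counted from the separated molecules; unless something else is named they are given in electronic energy, in the gas phase, at ωB97M-V/def2-TZVP//B3LYP-D3(BJ)/def2-SVP. Counting that way, the calculation finds an 18.1 kcal/mol barrier in electronic energy above the separated molecules at ωB97M-V/def2-TZVP//B3LYP-D3(BJ)/def2-SVP in the gas phase. What does zero-point energy do to that? You arrive at a 19.4 kcal/mol barrier in electronic energy with zero-point energy above the separated molecules at ωB97M-V/def2-TZVP//B3LYP-D3(BJ)/def2-SVP in the gas phase. Take enthalpy next, and you have an 18.9 kcal/mol barrier in enthalpy above the separated molecules at ωB97M-V/def2-TZVP//B3LYP-D3(BJ)/def2-SVP in the gas phase. And free energy? The harmonic treatment gives a 31.5 kcal/mol barrier in free energy (harmonic, 1 atm) above the separated molecules at ωB97M-V/def2-TZVP//B3LYP-D3(BJ)/def2-SVP in the gas phase. Switch the treatment of the low modes and you have a 32.0 kcal/mol barrier in free energy (low modes after Grimme, 1 atm) above the separated molecules at ωB97M-V/def2-TZVP//B3LYP-D3(BJ)/def2-SVP in the gas phase.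

One more choice remains. The standard state of a dissolved species is the fixed reference concentration at which its free energy is quoted. On that footing, the harmonic treatment gives a 29.6 kcal/mol barrier in free energy (harmonic, 1 M) above the separated molecules at ωB97M-V/def2-TZVP//B3LYP-D3(BJ)/def2-SVP in the gas phase. The treatment of the low modes gives a 30.1 kcal/mol barrier in free energy (low modes after Grimme, 1 M) above the separated molecules at ωB97M-V/def2-TZVP//B3LYP-D3(BJ)/def2-SVP in the gas phase.

What about the level of theory? Hold the geometries still and recompute only the energies: the barrier in electronic energy above the separated molecules in the gas phase, always with the saddle point and the minima on both sides as optimised at B3LYP-D3(BJ)/def2-SVP, comes to 13.6 kcal/mol at B3LYP-D3(BJ)/def2-SVP, 19.2 kcal/mol at M06-2X/def2-TZVP, 16.6 kcal/mol at PBE0-D3(BJ)/def2-TZVP, 21.0 kcal/mol at ωB97X-D/def2-TZVP and 18.1 kcal/mol at ωB97M-V/def2-TZVP. Now set each against the level that made the geometries. Set against B3LYP-D3(BJ)/def2-SVP, M06-2X/def2-TZVP//B3LYP-D3(BJ)/def2-SVP raises the barrier, counted from the separated molecules, by 5.6 kcal/mol, both in electronic energy in the gas phase. Next, set against B3LYP-D3(BJ)/def2-SVP, PBE0-D3(BJ)/def2-TZVP//B3LYP-D3(BJ)/def2-SVP raises the barrier, counted from the separated molecules, by 3.0 kcal/mol, both in electronic energy in the gas phase. And set against B3LYP-D3(BJ)/def2-SVP, ωB97X-D/def2-TZVP//B3LYP-D3(BJ)/def2-SVP raises the barrier, counted from the separated molecules, by 7.4 kcal/mol, both in electronic energy in the gas phase.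

Where does the step lead? It closes the ring of `CC[N:2]1[C:4](Br)=[C:8](C)[N:7](C)[N:3]1C`, with N2-C4 and N7-C8 in place. The step shows a reaction energy of -47.1 kcal/mol in electronic energy between the minima at the two ends of the path at B3LYP-D3(BJ)/def2-SVP in the gas phase. The step has a reaction energy of -49.3 kcal/mol in electronic energy between the minima at the two ends of the path at ωB97M-V/def2-TZVP//B3LYP-D3(BJ)/def2-SVP in the gas phase.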